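I start with what the forecaster could see. It could see the structures, the bonds that change, the level, the medium and the question. It could see no number of the calculation. I take the same seat and read the drawing.

The reaction is `CO[CH:7]=[CH2:3].C[CH2:8][CH2:4][OH:6]>>[O:6]=[CH2:4].CO[CH:7]([CH3:3])[CH2:8]C`. Partner A is `C[CH2:8][CH2:4][OH:6]`, which bears H6, C4, O6 and C8, and partner B is `[CH2:3]=[CH:7]OC`, which bears C3 and C7. In partner A, C4 carries O6, and O6 carries H6. C8 sits on C4 and bears a methyl group. In partner B, C7 bears the methoxy group and is double-bonded to the methylene end C3. Now I read off the changes. H6-C3 forms. C8-C7 forms. O6-H6 breaks. C4-C8 breaks. C4-O6 rises to a double bond. C7-C3 drops to a single bond. The reacting atoms H6, C3, C7, C8, C4 and O6 form a ring of six atoms at the transition state.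

What would someone expect from this alone? The forecaster reasoned that a carbon group was being carried across the ring. It reasoned that an alkyl group moving between two carbons would bridge less easily than a hydrogen. The forecaster expected a stretched ring with both partial bonds to C8 long. It expected C4-C8 to be clearly stretched at the saddle point. It expected C8-C7 to be longer still. The forecaster reasoned that the step should release energy, since a carbonyl pi bond, a carbon-hydrogen bond and a carbon-carbon bond would replace a hydroxyl bond, a carbon-carbon bond and an alkene pi bond. From that release the forecaster expected a central transition state. It reasoned that the methoxy group would help, but that moving a carbon should still be demanding. On these lines the forecaster guessed a value for the barrier.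

Now the calculation. My opening question is the breaking carbon-carbon bond. I begin from C4-C8 measuring 1.53 Å at the reactant end of the path. The optimised structure, carrying a single imaginary frequency of 606i cm-1, has C4-C8 measuring 2.04 Å at the transition state. The forecast of 2.10 Å for C4-C8 came out 0.06 Å too long, which counts as a hit.

Next comes the forming carbon-carbon bond. For this bond the path ends with C8-C7 measuring 1.53 Å at the product end of the path. The structure in between has C8-C7 measuring 2.44 Å at the transition state. The forecast of 2.25 Å for C8-C7 came out 0.19 Å too short.

That leaves the hydrogen, on its way from O6 to C3. Its old bond gives O6-H6 measuring 0.97 Å at the reactant end of the path, then O6-H6 measuring 1.62 Å at the transition state. Its new bond gives H6-C3 measuring 1.16 Å, then H6-C3 measuring 1.10 Å at the product end of the path.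

Lengths alone give me no common measure of progress, so I turn to bond orders. By bond order is meant the Wiberg bond order in the IAO basis, by charge the IAO charge, at B3LYP-D3(BJ)/def2-SVP. For the hydrogen, O6-H6 has covered 82% of the way to its product bond order at the transition state, and H6-C3 has covered 78% of the way to its product bond order. For the two carbon bonds, C4-C8 has covered 49% of the way to its product bond order, and C8-C7 has covered 32% of the way to its product bond order. On average the four forming and breaking bonds stand at 60% of their change in bond order. The blind forecast that the transition state would be central does not hold: the saddle point is late.

What about the course of the step? Here the path runs in one stage, and along the path O6-H6 changes before C8-C7. Charge crosses between the molecules as well: partner B has given up 0.20 e of charge at the transition state, and partner A has taken up 0.20 e of charge at the transition state.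

My last question is the height of the climb. Unless something else is named, an energy here is an electronic energy at ωB97M-V/def2-TZVP on geometries from B3LYP-D3(BJ)/def2-SVP in the gas phase, and a barrier is counted from the separated molecules. What does it cost to bend each partner into its shape at the top, and what does their contact give back? The 126.9 kcal/mol of electronic energy to distort partner A, the 27.3 kcal/mol of electronic energy to distort partner B and the electronic interaction energy of -82.0 kcal/mol between them add up to the barrier of 72.2 kcal/mol in electronic energy above the separated molecules at B3LYP-D3(BJ)/def2-SVP in the gas phase. I finish by setting the levels side by side. With the saddle point and the minima on both sides kept as optimised at B3LYP-D3(BJ)/def2-SVP, the barrier in electronic energy above the separated molecules in the gas phase comes to 72.2 kcal/mol at B3LYP-D3(BJ)/def2-SVP, 83.5 kcal/mol at M06-2X/def2-TZVP and 82.5 kcal/mol at ωB97M-V/def2-TZVP. The blind forecast of 50.0 kcal/mol for the barrier in electronic energy above the separated molecules at ωB97M-V/def2-TZVP//B3LYP-D3(BJ)/def2-SVP in the gas phase came out 32.5 kcal/mol too low.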